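`C[N:7](CC#N)[CH3:2]`

Two bonds carry the whole step: C2-H2 breaks and N7-H2 forms. The reaction as drawn is `C[N:7](CC#N)[CH3:2]>>C[NH+:7](CC#N)[CH2-:2]`.

What does the reactant offer? In `C[N:7]([CH3:2])CC#N` the nitrogen N7 bears two methyl groups and a methylene group that holds the cyano group. C2 is the carbon of one of these methyl groups, and H2 is one of its hydrogens. C2 and N7 are directly bonded, so the hydrogen only has to pass from one atom to its neighbour.

What does the product look like? In `[CH2-:2][NH+:7](C)CC#N` N7 now holds the former H2 beside its carbon neighbours and has a formal positive charge. C2 has a formal negative charge. These charges stand on adjacent atoms, and the molecule as a whole stays neutral.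

What shape does the saddle point have? The reacting atoms C2, H2 and N7 form a ring of three atoms there. The geometries of the saddle point and of the minima on both sides were found at B3LYP-D3(BJ)/def2-SVP.

Two questions are now open. How high is the barrier for moving H2 across? And how much does that number move when other levels are applied to the same structures?

A convention is needed ahead of any energy: the level is B3LYP-D3(BJ)/def2-SVP in the gas phase and the energies are given in electronic energy, unless something else is named; a barrier is counted from the minimum at the reactant end of the path.

How high is the climb at the level of the geometries? The calculation gives a barrier of 83.6 kcal/mol in electronic energy above the minimum at the reactant end of the path at B3LYP-D3(BJ)/def2-SVP in the gas phase.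

What do the two other levels say about the climb? For the one, the calculation gives a barrier of 83.0 kcal/mol in electronic energy above the minimum at the reactant end of the path at M06-2X/def2-TZVP//B3LYP-D3(BJ)/def2-SVP in the gas phase. For the other, it gives a barrier of 82.3 kcal/mol in electronic energy above the minimum at the reactant end of the path at ωB97M-V/def2-TZVP//B3LYP-D3(BJ)/def2-SVP in the gas phase.

Where does the product end of the path lie? At the level of the geometries the calculation gives a 70.2 kcal/mol reaction energy in electronic energy between the minima at the two ends of the path at B3LYP-D3(BJ)/def2-SVP in the gas phase. Next comes a 66.8 kcal/mol reaction energy in electronic energy between the minima at the two ends of the path at M06-2X/def2-TZVP//B3LYP-D3(BJ)/def2-SVP in the gas phase. The third value is a 66.3 kcal/mol reaction energy in electronic energy between the minima at the two ends of the path at ωB97M-V/def2-TZVP//B3LYP-D3(BJ)/def2-SVP in the gas phase.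

How do the barriers shift against the level of the geometries? As the calculation has it, set against B3LYP-D3(BJ)/def2-SVP, M06-2X/def2-TZVP//B3LYP-D3(BJ)/def2-SVP moves the barrier, counted from the minimum at the reactant end of the path, by 0.6 kcal/mol, which counts as about the same, both in electronic energy in the gas phase. For the remaining level, set against B3LYP-D3(BJ)/def2-SVP, ωB97M-V/def2-TZVP//B3LYP-D3(BJ)/def2-SVP lowers the barrier, counted from the minimum at the reactant end of the path, by 1.4 kcal/mol, both in electronic energy in the gas phase.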